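`C[C:3]1=[CH:6][CH2:10][S:5](=O)(=O)[CH2:2][CH:1]=[C:9]1CC#N`

Bonds C10-S5 and C2-S5 have to break in `C[C:3]1=[CH:6][CH2:10][S:5](=O)(=O)[CH2:2][CH:1]=[C:9]1CC#N>>C/[C:3]([CH:6]=[CH2:10])=[C:9](\CC#N)[CH:1]=[CH2:2].O=[S:5]=O`. The ring of the reactant holds seven atoms, and sulfur is one of them. Sulfur leaves with its two oxygen atoms as a separate molecule. The remaining carbon chain has to rearrange its double bonds: C10-C6, C3-C9 and C1-C2 each rise to a double bond, while C6-C3 and C9-C1 each drop to a single bond.

The step drawn here, read from left to right, is a cheletropic loss of sulfur dioxide from a 2,7-dihydrothiepine 1,1-dioxide to a hexa-1,3,5-triene whose middle double bond is cis along the chain. In the triene that forms, the chain runs cis through the middle double bond, so the two other groups on that bond, one of them a methyl group, stand cis to each other; whether the bond is labelled E or Z depends only on the priority ranks of its groups.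

What does it cost to pass from one end of this step to the other, and what exactly is meant by that cost? Which kind of energy is being quoted, counted from which zero, with which method, in which medium? Does the figure stay put when any of these is changed? A number needs those terms fixed. Here the level is ωB97M-V/def2-TZVP//B3LYP-D3(BJ)/def2-SVP in the gas phase, energies are told in electronic energy and a barrier is measured from the reactant at its lowest located minimum, save where something else is named. The saddle point then comes out with a 40.2 kcal/mol barrier at ωB97M-V/def2-TZVP//B3LYP-D3(BJ)/def2-SVP in the gas phase, in electronic energy, above the reactant at its lowest located minimum.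

That figure is a bare electronic energy, and a sceptic asks what it leaves out. Zero-point energy is the vibrational energy that a molecule keeps even in its lowest vibrational state. Counting it, the calculation arrives at a 37.4 kcal/mol barrier at ωB97M-V/def2-TZVP//B3LYP-D3(BJ)/def2-SVP in the gas phase, in electronic energy with zero-point energy, above the reactant at its lowest located minimum. What of the thermal terms? Enthalpy brings a 38.1 kcal/mol barrier at ωB97M-V/def2-TZVP//B3LYP-D3(BJ)/def2-SVP in the gas phase, in enthalpy, above the reactant at its lowest located minimum. And free energy? Its harmonic form yields a 36.1 kcal/mol barrier at ωB97M-V/def2-TZVP//B3LYP-D3(BJ)/def2-SVP in the gas phase, in free energy (harmonic, 1 atm), above the reactant at its lowest located minimum. A change of standard state in that harmonic form leads to a 36.1 kcal/mol barrier at ωB97M-V/def2-TZVP//B3LYP-D3(BJ)/def2-SVP in the gas phase, in free energy (harmonic, 1 M), above the reactant at its lowest located minimum. Does the treatment of the low modes shift the answer? With the low modes after Grimme, the calculation reaches a 36.4 kcal/mol barrier at ωB97M-V/def2-TZVP//B3LYP-D3(BJ)/def2-SVP in the gas phase, in free energy (low modes after Grimme, 1 atm), above the reactant at its lowest located minimum. The same change of standard state, applied to that treatment, brings a 36.4 kcal/mol barrier at ωB97M-V/def2-TZVP//B3LYP-D3(BJ)/def2-SVP in the gas phase, in free energy (low modes after Grimme, 1 M), above the reactant at its lowest located minimum.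

Every one of those figures rests on a single method. What happens on the same geometries with other methods? Set side by side, the barrier in electronic energy above the reactant at its lowest located minimum in the gas phase, always with the saddle point and the minima on both sides as optimised at B3LYP-D3(BJ)/def2-SVP, comes to 23.0 kcal/mol at B3LYP-D3(BJ)/def2-SVP, 37.4 kcal/mol at M06-2X/def2-TZVP, 31.7 kcal/mol at PBE0-D3(BJ)/def2-SVP and 40.2 kcal/mol at ωB97M-V/def2-TZVP. The method that supplied the geometries is the natural point of comparison. From B3LYP-D3(BJ)/def2-SVP to M06-2X/def2-TZVP//B3LYP-D3(BJ)/def2-SVP the barrier, counted from the reactant at its lowest located minimum, rises by 14.4 kcal/mol; both barriers are in electronic energy in the gas phase. In the same comparison, from B3LYP-D3(BJ)/def2-SVP to PBE0-D3(BJ)/def2-SVP//B3LYP-D3(BJ)/def2-SVP the barrier, counted from the reactant at its lowest located minimum, rises by 8.7 kcal/mol; both barriers are in electronic energy in the gas phase.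

One question remains: does a surrounding medium move the saddle point relative to the reactant? In the calculation, the barrier, counted from the reactant at its lowest located minimum, rises by 1.2 kcal/mol on the way from the gas phase into a conductor-like polarizable continuum model of acetonitrile, at B3LYP-D3(BJ)/def2-SVP, in electronic energy. With the second model of that solvent, the barrier, counted from the reactant at its lowest located minimum, rises by 1.1 kcal/mol on the way from the gas phase into the SMD (solvation model based on density) continuum model of acetonitrile, at B3LYP-D3(BJ)/def2-SVP, in electronic energy. Turning to the other solvent, the barrier, counted from the reactant at its lowest located minimum, moves by 0.7 kcal/mol on the way from the gas phase into a conductor-like polarizable continuum model of toluene, at B3LYP-D3(BJ)/def2-SVP, in electronic energy: the two values count as about the same. For its second model, the barrier, counted from the reactant at its lowest located minimum, moves by 0.5 kcal/mol on the way from the gas phase into the SMD (solvation model based on density) continuum model of toluene, at B3LYP-D3(BJ)/def2-SVP, in electronic energy: the two values count as about the same.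

Where does the step lead? The step shows a reaction energy of 14.8 kcal/mol at B3LYP-D3(BJ)/def2-SVP in the gas phase, in electronic energy, between the minima at the two ends of the path. The path has a reaction energy of 24.3 kcal/mol at ωB97M-V/def2-TZVP//B3LYP-D3(BJ)/def2-SVP in the gas phase, in electronic energy, between the minima at the two ends of the path.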